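`C[C:6]([CH3:7])=[C:8](C)[CH-:9][N+:5]#[C:2]C#N>>C[C:6](=[CH2:7])/[C:8](C)=[CH:9]\[N:5]=[CH:2]\C#N`

`C[C:2]#[N+:5][CH-:9][C:8](C)=[C:6](C)[CH3:7]>>C/[CH:2]=[N:5]/[CH:9]=[C:8](/C)[C:6](C)=[CH2:7]`

Taken from left to right as drawn, each of the two reactions is a [1,6] shift of hydrogen from a methyl group, cis to the dipole on the far carbon of the vinyl group, to the nitrile carbon of a C-vinyl nitrile ylide, giving a 2-azatriene.

The cyano member and the methyl member share one chain of reacting atoms, C7, C6, C8, C9, N5 and C2, and one hydrogen, H7. On the left-hand side of each stands the ylide: C9 carries one hydrogen and the minus charge, N5 carries the plus charge and a triple bond to the nitrile carbon C2, C8 is double-bonded to C6, and C7 is a methyl carbon on C6 holding H7. On the right-hand side stands the neutral azatriene, with C7 as a methylene end. H7-C2 is a new bond there, and H7-C7 is lost. C7-C6 rises to a double bond, C8-C9 rises to a double bond, and C6-C8 drops to a single bond. The triple bond at N5 is a double bond on the right-hand side, and both formal charges are gone. One group is changed from member to member, and it is the group on C2: a cyano group in the cyano member, a methyl group in the methyl member. On the left-hand side it is bonded directly to C2, one of the atoms whose bonds change, and on the right-hand side it stands on that same atom.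

Structures are not part of the comparison: reactants and products are the gas-phase ones in both media; either member's reaction energy is a difference between the reactant and the product, each at its lowest located minimum: right-hand side less left-hand side; lower means more negative or less positive, and a lower member is named only where the two differ by more than 1.0 kcal/mol; only the medium changes; the reaction energies stay electronic and at B3LYP-D3(BJ)/def2-SVP.

For the reaction energy in the gas phase the calculation returns -20.3 kcal/mol for the cyano member and -23.2 kcal/mol for the methyl member: the methyl member is lower in reaction energy by 2.9 kcal/mol.

The cyano member's reaction energy in a conductor-like polarizable continuum model of toluene amounts to -20.0 kcal/mol, the methyl member's to -23.0 kcal/mol: a difference of 3.0 kcal/mol, and the methyl member lies lower.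

The difference, the methyl member's reaction energy less the cyano member's, is itself a reaction energy: that of a formal exchange, the methyl member's reaction run forwards and the cyano member's run backwards.

Putting the conductor-like model of toluene in place of the gas phase shifts the cyano member's reaction energy by +0.3 kcal/mol and the methyl member's by +0.2 kcal/mol; the difference reads -2.9 kcal/mol in the gas phase and -3.0 kcal/mol in the conductor-like model of toluene and so changes by 0.1 kcal/mol.

From 113 reactions of this class 123 pairs were formed and counted: 0.2 kcal/mol is the median size of a difference's change, 0.2 kcal/mol that of a reaction energy's shift; in eight pairs out of ten the change is 0.3 kcal/mol or less; 88 pairs can be ranked in the gas phase, and in the conductor-like model of toluene the ranking is unchanged in 82, reversed in none and lost, as too close, in 6; the pairs counted for the class include this pair.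

Given a further pair from this class, carry the difference in the gas phase over unchanged; eight times out of ten the difference in the conductor-like model of toluene lies within 0.3 kcal/mol of that; of the 88 ranked pairs the ranking survives in 82; here the difference is no steadier than a single reaction energy, whose median shift is 0.2 kcal/mol against 0.2 kcal/mol; agreement between the two settings is counted; the accuracy of the continuum model is a separate matter.

Carried over unchanged, this pair's difference would be off by 0.1 kcal/mol, within the 0.3 kcal/mol allowed; in the gas phase as in the conductor-like model of toluene, the lower reaction energy belongs to the methyl member.

How often such an estimate holds was counted on some computed cases of the class; for further cases it may hold less often.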